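The bonds that have to be made and broken are read from the labels of the reaction `CC[C:4](CCC#N)([CH2:3]C)[S@:6](C)=[O:8]>>CC/[C:4](CCC#N)=[CH:3]\C.C[S:6][OH:8]`. As drawn, from left to right, this step is a sulfoxide syn elimination. On the product side H3-O8 is new, while H3-C3 and C4-S6 are gone. C3-C4 rises to a double bond. H3 passes from C3 to O8. The reactant `CC[C:4]([CH2:3]C)(CCC#N)[S@:6](C)=[O:8]` is a sulfoxide with a stereocentre at S6, whose three partners are a methyl group, O8 and C4. C4 bears S6, an ethyl group, a two-carbon chain ending in the cyano group, and a further ethyl group whose methylene carbon is C3. This C3 carries H3, one other hydrogen and a methyl group. The product side holds two molecules. In the alkene `C/[CH:3]=[C:4](\CC)CCC#N`, C3 bears one hydrogen and a methyl group, and C4 bears the ethyl group and the cyano-ended chain; as drawn, the methyl group on C3 and the ethyl group on C4 stand on the same side of the double bond. The other product, `C[S:6][OH:8]`, is methanesulfenic acid, in which S6 is bonded to a methyl group and O8, and O8 carries the former H3. Its sulfur-oxygen bond is drawn single, where the reactant has it drawn double. The comparison is of electronic energies in the gas phase; reaction energies are differences between the separate, relaxed molecules of the two sides; one set of geometries, optimised at B3LYP-D3(BJ)/def2-SVP, serves both levels. The reaction energy of this step is 14.2 kcal/mol at M06-2X/def2-TZVP, 15.8 kcal/mol at ωB97M-V/def2-TZVP; the shift is +1.6 kcal/mol. In this class, with 121 steps counted, the shift has a median of +1.9 kcal/mol, eight of ten from +1.5 kcal/mol to +2.4 kcal/mol; not among those counted, this step lies inside that span. As to a further step of the class, add 1.9 kcal/mol to its reaction energy at M06-2X/def2-TZVP to estimate the one at ωB97M-V/def2-TZVP, give or take 0.5 kcal/mol (how far that span reaches from its median); the margin is on the shift between the two levels alone, not on how accurate either level is. On this step: 14.2 kcal/mol plus 1.9 kcal/mol gives 16.1 kcal/mol, where ωB97M-V/def2-TZVP gives 15.8 kcal/mol, a gap of 0.3 kcal/mol, inside the margin; taken over unchanged, the value at M06-2X/def2-TZVP would lie 1.6 kcal/mol from the one at ωB97M-V/def2-TZVP.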